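`CC/[C:9]([CH3:7])=[CH:5]/[CH:2]=[O:3]>>CC[C:9](=[CH2:7])/[CH:5]=[CH:2]\[OH:3]`

`COc1cccc(/[C:9]([CH3:7])=[CH:5]/[CH:2]=[O:3])c1>>COc1cccc([C:9](=[CH2:7])/[CH:5]=[CH:2]\[OH:3])c1`

As drawn, from left to right, either reaction is a [1,5] sigmatropic shift of hydrogen from a methyl group, cis to the carbonyl group, to the oxygen of an enone or enal, giving a dienol.

The ethyl member and the 3-methoxyphenyl member differ at one place: the group on C9. In the ethyl member, C9 bears an ethyl group. In the 3-methoxyphenyl member, it bears a benzene ring with a methoxy group meta to the point of attachment. Each starting molecule is an enal: C2 is the aldehyde carbon, double-bonded to O3 and joined to C5; C5 is double-bonded to C9; and C9 also carries the methyl carbon C7. In both reactions, H7-O3 forms and H7-C7 breaks. As drawn, C7-C9 rises to a double bond, C9-C5 drops to a single bond, C5-C2 rises to a double bond and C2-O3 drops to a single bond. The changed group sits on C9, next to C7, the carbon that gives up H7. C9 makes no bond to H7 and keeps its bond to the changed group. Each product is a dienol: C7 is a terminal methylene on C9, and O3 is a hydroxyl oxygen on C2, bearing the former H7. As drawn, O3 and C9 stand cis across C5-C2.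

The numbers compared are barriers at B3LYP-D3(BJ)/def2-SVP in the gas phase; the zero of both barriers is the reactant at its lowest located minimum; which barrier is the lower is said only for gaps over 1.0 kcal/mol; both kinds of energy rest on the geometries computed at B3LYP-D3(BJ)/def2-SVP, and the harmonic frequencies are computed there too; the zero-point-corrected energy is the electronic energy plus the zero-point energy of the harmonic vibrations.

The barriers in electronic energy are 27.8 kcal/mol for the ethyl member and 26.5 kcal/mol for the 3-methoxyphenyl member: the two lie 1.3 kcal/mol apart, and the 3-methoxyphenyl member has the lower barrier.

For the ethyl member the barrier in the zero-point-corrected energy is 25.3 kcal/mol, for the 3-methoxyphenyl member it is 23.9 kcal/mol, a gap of 1.4 kcal/mol with the 3-methoxyphenyl member as the lower.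

The barriers move by -2.5 kcal/mol for the ethyl member and by -2.6 kcal/mol for the 3-methoxyphenyl member between electronic energy and the zero-point-corrected energy; the 3-methoxyphenyl member's barrier less the ethyl member's makes a gap of -1.3 kcal/mol before the change and of -1.4 kcal/mol after, a move of 0.1 kcal/mol.

With 75 pairs of 67 reactions of this class counted, the same change of the kind of energy moves a barrier by 2.6 kcal/mol in the median and a pair's gap by 0.1 kcal/mol, sizes without sign; eight of ten gaps move by 0.1 kcal/mol or less; among the 28 pairs with a called gap in electronic energy the order is the same in the zero-point-corrected energy for 27, the other way round for none and too close to call for 1; the count takes in this pair too.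

With a further pair of the class in view, the gap in the zero-point-corrected energy is usually found within 0.1 kcal/mol of the gap in electronic energy; against a gap's 0.1 kcal/mol, a barrier's own median move is 2.6 kcal/mol: twice as much or more; these numbers leave aside how near the harmonic treatment comes to the truth.

Worked on this pair: a move of 0.1 kcal/mol, within the allowance of 0.1 kcal/mol; the pair's order holds: the 3-methoxyphenyl member has the lower barrier in electronic energy and in the zero-point-corrected energy.

How often such an estimate holds was counted on some computed cases of the class; for further cases it may hold less often.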